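`C[C:1]([CH:8]=[CH2:9])=[CH2:6].c1cncc(C[CH:3]=[O:5])c1`

The diene carries its methyl group on C1, next to the methylene end C6, while C8, with one hydrogen, links C1 to the methylene end C9. The aldehyde carbon C3 bears one hydrogen and a methylene arm that ends in a pyridine ring. The reaction as drawn is `C[C:1]([CH:8]=[CH2:9])=[CH2:6].c1cncc(C[CH:3]=[O:5])c1>>C[C:1]1=[CH:8][CH2:9][C@@H:3](Cc2cccnc2)[O:5][CH2:6]1`.

As drawn, from left to right, this step is a hetero-Diels-Alder reaction of a diene with a heterodienophile.

Which bonds must change? C9-C3 forms and C6-O5 forms. C3-O5 drops to a single bond, C1-C6 drops to a single bond, and C9-C8 drops to a single bond, while C8-C1 rises to a double bond. The product ring holds six atoms: C1, C8, C9, C3, O5 and C6. At the transition state the reacting atoms form a ring of six atoms, and its shape is endo.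

How high should the barrier be? The forecaster reasoned that C3 had no conjugating or strongly withdrawing group, so that the carbonyl group was only modestly activated. It argued that the carbonyl pi bond was strong and that the orbital match with the diene was mediocre. The barrier should therefore lie somewhat above that of an ordinary alkene partner.

And how much energy should the step release? The forecaster reasoned that two new bonds would replace two pi bonds, one of them the strong carbonyl pi bond. It concluded that the net gain would be real but clearly smaller than in an all-carbon case.

Now the numbers. What follows is electronic energy at ωB97M-V/def2-TZVP on geometries from B3LYP-D3(BJ)/def2-SVP in the gas phase, with each barrier counted from the separated molecules, wherever nothing else is named.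

For the climb to the saddle point, the calculation gives a barrier that comes to 24.0 kcal/mol in electronic energy above the separated molecules at ωB97M-V/def2-TZVP//B3LYP-D3(BJ)/def2-SVP in the gas phase. The blind forecast of 31.0 kcal/mol for the barrier in electronic energy above the separated molecules at ωB97M-V/def2-TZVP//B3LYP-D3(BJ)/def2-SVP in the gas phase came out 7.0 kcal/mol too high.

What happens to this figure as other terms enter? The first stop is a barrier that comes to 26.2 kcal/mol in electronic energy with zero-point energy above the separated molecules at ωB97M-V/def2-TZVP//B3LYP-D3(BJ)/def2-SVP in the gas phase. At B3LYP-D3(BJ)/def2-SVP in the gas phase, electronic energy with zero-point energy in place of electronic energy raises the barrier, counted from the separated molecules, by 2.2 kcal/mol.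

The enthalpy of activation is the heat content of the saddle point minus that of the separated molecules, with vibrational, rotational and translational energy and the pressure-volume term included. Here the climb comes out as a barrier that comes to 25.3 kcal/mol in enthalpy above the separated molecules at ωB97M-V/def2-TZVP//B3LYP-D3(BJ)/def2-SVP in the gas phase. At B3LYP-D3(BJ)/def2-SVP in the gas phase, enthalpy in place of electronic energy raises the barrier, counted from the separated molecules, by 1.3 kcal/mol.

The next stop is a barrier that comes to 39.9 kcal/mol in free energy (harmonic, 1 atm) above the separated molecules at ωB97M-V/def2-TZVP//B3LYP-D3(BJ)/def2-SVP in the gas phase. At B3LYP-D3(BJ)/def2-SVP in the gas phase, free energy (harmonic, 1 atm) in place of electronic energy raises the barrier, counted from the separated molecules, by 15.9 kcal/mol. Treating the low modes differently gives a barrier that comes to 40.5 kcal/mol in free energy (low modes after Grimme, 1 atm) above the separated molecules at ωB97M-V/def2-TZVP//B3LYP-D3(BJ)/def2-SVP in the gas phase. A change of standard state gives a barrier that comes to 38.0 kcal/mol in free energy (harmonic, 1 M) above the separated molecules at ωB97M-V/def2-TZVP//B3LYP-D3(BJ)/def2-SVP in the gas phase. Both changes at once give a barrier that comes to 38.6 kcal/mol in free energy (low modes after Grimme, 1 M) above the separated molecules at ωB97M-V/def2-TZVP//B3LYP-D3(BJ)/def2-SVP in the gas phase.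

Where does the step lead? It ends with a -29.7 kcal/mol reaction energy in electronic energy between the separate, relaxed molecules of the two sides at ωB97M-V/def2-TZVP//B3LYP-D3(BJ)/def2-SVP in the gas phase. The blind forecast of -16.0 kcal/mol for the reaction energy in electronic energy between the separate, relaxed molecules of the two sides at ωB97M-V/def2-TZVP//B3LYP-D3(BJ)/def2-SVP in the gas phase came out 13.7 kcal/mol too high. The path has a -21.1 kcal/mol reaction energy in electronic energy between the minima at the two ends of the path at ωB97M-V/def2-TZVP//B3LYP-D3(BJ)/def2-SVP in the gas phase. The same path has a -19.8 kcal/mol reaction energy in electronic energy between the minima at the two ends of the path at B3LYP-D3(BJ)/def2-SVP in the gas phase.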